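`COC(=O)[N-:8]/[N+:2](C)=[N:6]/C.CS[C:3]#[C:4]C`

Two bonds have to be made in this step, N6-C4 and N8-C3, and here is the reaction that makes them: `COC(=O)[N-:8]/[N+:2](C)=[N:6]/C.CS[C:3]#[C:4]C>>COC(=O)[N:8]1[N:2](C)[N:6](C)[C:4](C)=[C:3]1SC`. As drawn, from left to right, this step is a 1,3-dipolar cycloaddition of an azimine to an alkyne. Take the azimine `C/[N:6]=[N+:2](\C)[N-:8]C(=O)OC` atom by atom. It holds a chain of three nitrogens, N8, N2 and N6. N8 carries the ester group and the formal negative charge. N2 carries a methyl group and the formal positive charge. N6 carries a methyl group and is joined to N2 by a double bond. Now the alkyne `C[C:4]#[C:3]SC`: C3 carries the methylthio group, C4 carries a methyl group, and the two are joined by a triple bond.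

You can see that each end of the nitrogen chain has its partner: N6 goes to C4, and N8 goes to C3. The two new bonds tie the chain to the alkyne, so a ring closes. Read the product `COC(=O)[N:8]1[C:3](SC)=[C:4](C)[N:6](C)[N:2]1C` and count round it: N8, N2, N6, C4 and C3, a ring of five atoms, and the formal charges are gone. As drawn, no bond breaks in full. N6-N2 drops to a single bond. C4-C3 is drawn double in the ring, with the methylthio group still on C3 and the methyl group still on C4.

Now follow the path. The level is B3LYP-D3(BJ)/def2-SVP in the gas phase and the energies are given in electronic energy, unless something else is named; a barrier is counted from the complex of the two partners. By bond order is meant the Wiberg bond order in the IAO basis.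

What separates N6 from C4, and N8 from C3, on the climb? At 25% of the stretch of the path in which the bonds change the electronic energy at B3LYP-D3(BJ)/def2-SVP in the gas phase is 16.8 kcal/mol above the complex of the two partners, with N6-C4 at 2.28 Å (bond order 0.20), N8-C3 at 2.45 Å (0.14).

Where does the transition state lie? The transition state comes at 36% of the stretch of the path in which the bonds change. Judged by how far the bond changes have come, the transition state is early. The path runs in one stage.

How high is that transition state? The calculation finds a barrier in electronic energy above the complex of the two partners at B3LYP-D3(BJ)/def2-SVP in the gas phase that comes to 18.1 kcal/mol. Beside it stands a barrier in electronic energy above the complex of the two partners at ωB97M-V/def2-TZVP//B3LYP-D3(BJ)/def2-SVP in the gas phase that comes to 21.8 kcal/mol.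

Go over the transition state and look again at N6-C4 and N8-C3. At 98% of the stretch of the path in which the bonds change the electronic energy at B3LYP-D3(BJ)/def2-SVP in the gas phase is 29.2 kcal/mol below the complex of the two partners, with N6-C4 at 1.43 Å (bond order 1.07), N8-C3 at 1.54 Å (0.92). At 98% of that stretch the path is not yet at its end: the energy there lies 18.1 kcal/mol above the minimum at the product end of the path. The calculation gives a -47.3 kcal/mol reaction energy in electronic energy between the minima at the two ends of the path at B3LYP-D3(BJ)/def2-SVP in the gas phase.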